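Which bonds between the named atoms have to be made and broken in `c1ccc([NH2+:7][BH3-:4])cc1.C[N:3]=[CH2:2]>>c1ccc([NH:7][BH2:4])cc1.C[NH:3][CH3:2]`, and how does the computed barrier of this step stand within its class?

As drawn, from left to right, this step is a transfer of two hydrogens from an amine borane to an imine.

The bonds to be made are H7-N3 and H4-C2; the bonds to be broken are H7-N7 and B4-H4. The amine borane `[BH3-:4][NH2+:7]c1ccccc1` has N7 bonded to a phenyl ring, to H7 and to B4, with a formal positive charge on N7 and a formal negative charge on B4. B4 carries three hydrogens, and H4 is one of them. The imine `[CH2:2]=[N:3]C` has a double bond between C2 and N3; N3 bears a methyl group, and C2 is a methylene end. H7 passes from N7 to N3, and H4 passes from B4 to C2. C2-N3 drops to a single bond, and C2 becomes a methyl carbon. The product `C[NH:3][CH3:2]` has two methyl groups and the former H7 on N3. In the product `[BH2:4][NH:7]c1ccccc1`, B4 carries two hydrogens, N7 carries one, and both atoms are drawn without a formal charge.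

Every barrier is taken from the separated molecules; all barriers rest on electronic energies from B3LYP-D3(BJ)/def2-SVP; no structure was relaxed in a solvent model: each such model acts on the gas-phase geometries as they are. From the gas phase to a conductor-like polarizable continuum model of acetonitrile this step's barrier goes from 2.3 kcal/mol to 8.7 kcal/mol, a shift of +6.4 kcal/mol with the change of medium. Among the steps counted for the class, 117 in all, the barrier shifts by a median of +9.4 kcal/mol, in eight of ten steps by +6.9 kcal/mol to +11.1 kcal/mol; this step belongs to those counted and lies below that span. Where a further step of this class comes in, its barrier in the gas phase plus 9.4 kcal/mol stands for the one in the conductor-like model of acetonitrile; the margin that goes with the estimate is 2.5 kcal/mol, the farthest that the span runs from its median; the margin speaks of the shift alone and leaves open whether the continuum model is right. Carried out on this step, the rule gives 2.3 kcal/mol plus 9.4 kcal/mol, that is 11.7 kcal/mol; in the conductor-like model of acetonitrile the calculation finds 8.7 kcal/mol; the two lie 3.0 kcal/mol apart, outside the margin; without the 9.4 kcal/mol of the rule the gap is 6.4 kcal/mol. With the geometries unchanged, a better level, ωB97M-V/def2-TZVP, gives this step a gas-phase barrier of 10.7 kcal/mol.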